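Student: Here is the step: `FC(F)(F)[C:3]([CH:9]=[CH2:4])=[CH2:1].C[C:8](C(=O)C(F)(F)F)=[CH2:5]>>C[C@@:8]1(C(=O)C(F)(F)F)[CH2:4][CH:9]=[C:3](C(F)(F)F)[CH2:1][CH2:5]1`. How high is its barrier, and what does its transition state look like?

Tutor: The forecaster reasoned that the trifluoromethyl group on C3 would drain electron density from the diene and that the trifluoroacetyl group on C8 would drain it from the alkene. The forecaster concluded that both molecules would be electron-poor, so the usual donor-acceptor matching would be absent. It also reasoned that approach at C8 would be hard with a methyl group and the acyl group both on that carbon. The forecaster expected a barrier above that of a simple diene with an activated alkene on both counts.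

Your second question needs the two new bonds. The forecaster expected C1-C5 to form the more easily as the bond to the unsubstituted alkene carbon, and expected it to stand at the usual distance for a forming carbon-carbon bond. C4-C8 should lag and should be appreciably longer, because the methyl and acyl groups on C8 and the polarization of the alkene by the carbonyl would slow it. The forecaster judged the transition state central overall, because one bond would be quite advanced while the other would still be incomplete.

That is the reasoning from the drawing alone, so now let us open the calculation, one question at a time. As drawn, from left to right, this step is a Diels-Alder reaction. Partner A is `[CH2:4]=[CH:9][C:3](=[CH2:1])C(F)(F)F`, which bears C1, C3, C4 and C9, and partner B is `[CH2:5]=[C:8](C)C(=O)C(F)(F)F`, which bears C5 and C8. Read off the drawing, C1-C5 and C4-C8 are the two bonds that form, and they close a ring of six atoms. C9-C3 gains double-bond character in that ring, while C4-C9, C3-C1 and C8-C5 each drop to a single bond. Along the path the bonds change in one stage.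

Before any height, look at the frontier orbitals of the separate molecules. The gap from the HOMO of partner B to the LUMO of partner A at B3LYP-D3(BJ)/def2-SVP, 6.3 eV, is larger than the gap from the HOMO of partner A to the LUMO of partner B at B3LYP-D3(BJ)/def2-SVP, 4.7 eV.

Now to your first question, and to the conventions behind it: here the level is ωB97X-D/def2-TZVP//B3LYP-D3(BJ)/def2-SVP in the gas phase, energies are told in electronic energy with zero-point energy and a barrier is measured from the separated molecules, save where something else is named. Over the whole step, the calculation arrives at a reaction energy of -41.6 kcal/mol at ωB97X-D/def2-TZVP//B3LYP-D3(BJ)/def2-SVP in the gas phase, in electronic energy with zero-point energy, between the separate, relaxed molecules of the two sides. A first estimate of the climb is a 6.7 kcal/mol barrier at B3LYP-D3(BJ)/def2-SVP in the gas phase, in electronic energy, above the separated molecules. That estimate splits into its parts: the 16.3 kcal/mol of electronic energy to distort partner A, the 11.4 kcal/mol of electronic energy to distort partner B and the electronic interaction energy of -21.0 kcal/mol between them add up to the barrier of 6.7 kcal/mol in electronic energy above the separated molecules at B3LYP-D3(BJ)/def2-SVP in the gas phase. Of the two partners, the electronic distortion energy of partner B at B3LYP-D3(BJ)/def2-SVP in the gas phase, 11.4 kcal/mol, is smaller than that of partner A, 16.3 kcal/mol. The barrier you asked about is a 17.1 kcal/mol barrier at ωB97X-D/def2-TZVP//B3LYP-D3(BJ)/def2-SVP in the gas phase, in electronic energy with zero-point energy, above the separated molecules. The blind forecast of 23.0 kcal/mol for the barrier in electronic energy with zero-point energy above the separated molecules at ωB97X-D/def2-TZVP//B3LYP-D3(BJ)/def2-SVP in the gas phase turned out 5.9 kcal/mol too high.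

For your second question, start with the distances at the transition state. The optimised structure has C4-C8 at 2.66 Å at the transition state. The forecast of 2.52 Å for C4-C8 turned out 0.14 Å too short, which counts as a hit. The second new bond stands as C1-C5 at 2.03 Å. The forecast of 2.12 Å for C1-C5 turned out 0.09 Å too long, which counts as a hit.

How far have those bonds come in electronic terms? The charges are IAO charges and the bond orders are of Wiberg's kind, in the IAO basis, at B3LYP-D3(BJ)/def2-SVP. The structure carries C4-C8 with a bond order of 0.19 at the transition state and C1-C5 with a bond order of 0.47. In terms of progress, C4-C8 stands at 20% of its change in bond order, and C1-C5 stands at 46% of its change in bond order. The two forming bonds have made 33% of their change in bond order on average. The blind forecast that the transition state would be central does not hold: the transition state is early.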